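`C[Si](C)(C)C/[N:2]=[CH:7]/[O:9][C:6](C)=O>>C[Si](C)(C)C[N:2]([C:6](C)=O)[CH:7]=[O:9]`

`CC(C)/[N:2]=[CH:7]/[O:9][C:6](C)=O>>CC(C)[N:2]([C:6](C)=O)[CH:7]=[O:9]`

Each of the two reactions drawn here, read from left to right, is a Mumm rearrangement.

The one change between the two structures is the group on N2, a reacting atom that gains a bond: a (trimethylsilyl)methyl group in the (trimethylsilyl)methyl member, an isopropyl group in the isopropyl member. The (trimethylsilyl)methyl group joins N2 through a methylene carbon, which carries a silicon atom with three methyl groups. The isopropyl group joins N2 through a carbon bearing one hydrogen and two methyl groups. The rest of each reactant is drawn alike: N2 is double-bonded to C7, C7 carries one hydrogen and is single-bonded to O9, and O9 is bonded to C6, the carbonyl carbon of an acetyl group. In both reactions the new bond N2-C6 forms and O9-C6 breaks, and the acetyl group changes its point of attachment from O9 to N2. In the same step, C7-O9 rises to a double bond and C7-N2 drops to a single bond. C6 keeps its methyl group and its own carbonyl oxygen, and none of the varied group's own bonds is made or broken. Each product is an imide: N2 carries the varied group, the acetyl group through C6, and a formyl group made up of C7, its hydrogen and O9.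

A barrier means, for both members, the height above the reactant at its lowest located minimum; which barrier is the lower is said only for gaps over 1.0 kcal/mol; both media are asked on one set of geometries, optimised in the gas phase; every barrier below is an electronic energy at B3LYP-D3(BJ)/def2-SVP. In the gas phase the barrier is 20.6 kcal/mol for the (trimethylsilyl)methyl member and 23.5 kcal/mol for the isopropyl member: the (trimethylsilyl)methyl member has the lower one, by 2.9 kcal/mol. For the (trimethylsilyl)methyl member the barrier in a conductor-like polarizable continuum model of acetonitrile is 19.9 kcal/mol, for the isopropyl member it is 22.7 kcal/mol; the gap is 2.8 kcal/mol, and the lower barrier is the (trimethylsilyl)methyl member's. From the gas phase to the conductor-like model of acetonitrile the (trimethylsilyl)methyl member's barrier moves by -0.7 kcal/mol and the isopropyl member's by -0.8 kcal/mol; taken as the isopropyl member's barrier less the (trimethylsilyl)methyl member's, the gap is +2.9 kcal/mol in the gas phase and +2.8 kcal/mol in the conductor-like model of acetonitrile, a move of 0.1 kcal/mol. With 136 pairs of 109 reactions of this class counted, the sizes of the moves have these medians: 0.7 kcal/mol for a barrier, 0.5 kcal/mol for a gap; for eight of ten gaps the move is 1.0 kcal/mol or less; among the 70 pairs with a called gap in the gas phase the order is the same in the conductor-like model of acetonitrile for 51, the other way round for none and too close to call for 19; this pair is one of those counted. For a further pair of this class, the gap in the conductor-like model of acetonitrile is estimated as the gap in the gas phase, plus or minus 1.0 kcal/mol in eight cases of ten; a single barrier moves further, though by less than twice as much: 0.7 kcal/mol in the median against 0.5 kcal/mol; these numbers are on the change of medium alone, not on how true the continuum model is. This pair's own move of the gap, 0.1 kcal/mol, lies within the 1.0 kcal/mol of eight in ten; and the order stands: the lower barrier is the (trimethylsilyl)methyl member's in the gas phase and in the conductor-like model of acetonitrile.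

How often such an estimate holds was counted on some computed cases of the class; for further cases it may hold less often.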